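The bonds to be made and broken in `O=[C:5]([CH:8]=[N+:6]=[N-:7])[CH2:9]CC(F)(F)F>>[N:7]#[N:6].O=[C:5]=[CH:8][CH2:9]CC(F)(F)F` are three: C9-C8 forms, while C9-C5 and C8-N6 break.

What does each labelled atom hold in the reactant, `O=[C:5]([CH:8]=[N+:6]=[N-:7])[CH2:9]CC(F)(F)F`? C5 is the carbonyl carbon of a ketone, with its oxygen and two carbon neighbours, C8 and C9. C8 bears one hydrogen and the diazo group, and in that group N6 carries the formal positive charge and N7 the formal negative one. C9 is a methylene carbon bonded to a second methylene, which bears the trifluoromethyl group.

What leaves, and what stays? Breaking C8-N6 releases N6 and N7 as `[N:7]#[N:6]`, a molecule of dinitrogen. N6-N7 is drawn double in the reactant and triple in that product. All the other atoms stay in one molecule, `O=C=CCCC(F)(F)F`.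

Which carbon holds the chain in that molecule? C9 leaves C5 and binds to C8, so the chain has shifted by one atom, from the carbonyl carbon to its neighbour. C8 keeps its hydrogen.

What has become of C5? It has lost C9 as a neighbour and keeps its oxygen and C8, and C5-C8 rises to a double bond. C5 now stands between two double bonds, in a ketene. The trifluoromethyl group and the methylene beside it take no part: none of their bonds changes.

How many steps does this take? Here all five bond changes belong to the same step, with one saddle point between the reactant and the two products.

How high is that saddle point? No structure was relaxed in a solvent: each number there rests on single points at the gas-phase geometries and is set against the gas phase; energies are electronic, at B3LYP-D3(BJ)/def2-SVP, the barrier counted from the minimum at the reactant end of the path; 0.5 kcal/mol or less counts as about the same. The calculation gives this step a barrier of 44.9 kcal/mol in the gas phase.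

Acetonitrile lowers the barrier by 0.4 kcal/mol in the conductor-like model and raises it by 0.3 kcal/mol in SMD: both count as about the same as in the gas phase. Toluene lowers the barrier by 0.3 kcal/mol in the conductor-like model and raises it by 0.8 kcal/mol in SMD: the first counts as about the same as in the gas phase. Between the two solvents in the conductor-like model the barrier differs by 0.1 kcal/mol, which counts as about the same.

By charge is meant the IAO charge. The labelled atoms as drawn are the carbonyl carbon C5, the diazo carbon C8, the methylene carbon C9 and the diazo nitrogens N6 and N7, and at them C9-C8 forms, C9-C5 and C8-N6 break, C5-C8 rises to a double bond and N6-N7 goes from drawn double to drawn triple. At the transition state the labelled atoms bear 0.35 e less charge, signs aside, than at the reactant end of the path. Of every 100 steps computed alike whose labelled atoms bear over 0.10 e less charge, signs aside, at the transition state, acetonitrile in the conductor-like model lowers the barrier in 31, leaves it about the same in 36 and raises it in 33: this step is one of the 36 with about the same barrier; in SMD acetonitrile leaves this step's barrier about the same. This step's gas-phase barrier is better taken from ωB97M-V/def2-TZVP, which on the same geometries gives 34.8 kcal/mol.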